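What has to happen to the bonds in `Cl[C:8]#[N+:9][O-:2].CC(C)N(C)[C:5]#[N:4]>>CC(C)N(C)[c:5]1[o:2][n:9][c:8](Cl)[n:4]1`, and what does the step come to?

The bonds to make are C8-N4 and O2-C5, and each joins an atom of one reactant to an atom of the other.

As drawn, from left to right, this step is a 1,3-dipolar cycloaddition of a nitrile oxide to a cyano group.

The nitrile oxide on the left is `Cl[C:8]#[N+:9][O-:2]`. As drawn, C8 carries the chlorine and is triple-bonded to N9, N9 has a formal plus charge, and O2 is the end atom of the chain with a formal minus charge. The partner is `CC(C)N(C)[C:5]#[N:4]`. Its cyano group has a triple bond between C5 and N4, with N4 as the end atom, and C5 is attached to an amine nitrogen bearing one methyl group and one isopropyl group. In C8-N4, the end nitrogen of the cyano group joins the carbon that carries the chlorine. In O2-C5, the negatively charged oxygen joins the carbon that carries the amine nitrogen.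

The right side is a single molecule, `CC(C)N(C)[c:5]1[o:2][n:9][c:8](Cl)[n:4]1`, with a five-membered ring running O2, N9, C8, N4, C5 and no formal charge on any atom. No bond breaks outright in the drawing. C8-N9 and N4-C5 are triple bonds on the left, and each becomes a double bond on the right when the ring is written with alternating single and double bonds.

Both reaction energies are taken between the separate, relaxed molecules of the two sides, the reactant side's energy being taken off the product side's; in this class two molecules become one; the level is B3LYP-D3(BJ)/def2-SVP in the gas phase, for geometries and harmonic frequencies too. The electronic reaction energy of this step, -72.9 kcal/mol, becomes -68.6 kcal/mol with zero-point energy: the correction amounts to +4.3 kcal/mol. Zero-point energy is what vibrations hold even at absolute zero; one molecule made from two has more vibrations than the two had together. Leaving the class aside and counting all 22,029 computed steps in which two molecules become one, none larger than 28 non-hydrogen atoms, the median correction is +4.5 kcal/mol, four in five from +3.4 kcal/mol to +5.6 kcal/mol; for a similar step of a class not counted here: add 4.5 kcal/mol to its electronic reaction energy; margin 1.1 kcal/mol. That count is mostly of cycloadditions, though, and a whole class of any kind can lie outside its margin. Narrowed to this class (66 counted steps) the median correction is +4.1 kcal/mol and four in five fall between +3.7 kcal/mol and +5.3 kcal/mol; this step's own correction lies inside that range. On a further step of the class the estimate of the reaction energy with zero-point energy is its electronic reaction energy plus 4.1 kcal/mol, give or take 1.2 kcal/mol, that range's farthest reach from its median; such a margin covers the correction alone and says nothing of how accurate either reaction energy is. For this step the count of molecules alone leads to -68.4 kcal/mol, the calculation to -68.6 kcal/mol: a gap of 0.2 kcal/mol, inside the count's margin of 1.1 kcal/mol. By the class's median, -72.9 kcal/mol plus 4.1 kcal/mol, the estimate for this step is -68.8 kcal/mol: a gap of 0.2 kcal/mol to the computed -68.6 kcal/mol, inside the class's margin of 1.2 kcal/mol; on this step neither rule is the closer.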